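`CC(C)[N:3]=[N+:7]=[N-:5].C/[CH:1]=[CH:2]/C=O`

The ring of atoms in which the bonds change takes in N3, N7 and N5 of the azide and C1 and C2 of the alkene, in the reaction `CC(C)[N:3]=[N+:7]=[N-:5].C/[CH:1]=[CH:2]/C=O>>CC(C)[N:3]1[N:7]=[N:5][C@@H:1](C)[C@@H:2]1C=O`. As drawn, from left to right, this step is a 1,3-dipolar cycloaddition of an azide to an alkene. The left side holds two molecules. One is isopropyl azide, `CC(C)[N:3]=[N+:7]=[N-:5]`: a chain of three nitrogen atoms whose end atom N3 carries the isopropyl group, with a formal positive charge on the middle atom N7 and a formal negative charge on the terminal atom N5. The other is crotonaldehyde, `C/[CH:1]=[CH:2]/C=O`: C1 and C2 are joined by a double bond, C1 carries a methyl group, C2 carries an aldehyde group, and these two groups stand trans across the double bond. The right side holds one molecule, the triazoline `CC(C)[N:3]1[N:7]=[N:5][C@@H:1](C)[C@@H:2]1C=O`, with a five-membered ring of three adjacent nitrogen atoms and two carbon atoms. Two bonds are new in it: N3-C2 forms at the carbon atom bearing the aldehyde group, and N5-C1 forms at the carbon atom bearing the methyl group. No connection between atoms breaks. N3-N7 drops to a single bond, and C2-C1 drops to a single bond. The formal charges on N7 and N5 are gone from the product. C1 and C2 are stereocentres in the product, each drawn with a defined configuration. Each reaction energy is the difference between the separate, relaxed molecules of the two sides: what the product side has, less what the reactant side has; a single level serves throughout, B3LYP-D3(BJ)/def2-SVP in the gas phase, for geometries and harmonic frequencies too; in this class two molecules become one. This step's reaction energy is -23.6 kcal/mol in electronic energy and -19.6 kcal/mol with zero-point energy: a correction of +4.0 kcal/mol. The correction is a change in zero-point energy, the energy that every vibration keeps even at absolute zero: where two molecules join, part of their translation and rotation turns into new vibrations, which add to the product side's zero-point energy. Over all 22,029 computed steps in which two molecules become one, whatever their class, none larger than 28 non-hydrogen atoms, the median correction is +4.5 kcal/mol, four in five from +3.4 kcal/mol to +5.6 kcal/mol; for a step whose class is not counted, that gives: electronic reaction energy plus 4.5 kcal/mol, margin 1.1 kcal/mol. That margin comes from the classes counted, most of them cycloadditions, and holds less often outside them. Within the class, over 636 counted steps, the correction has its median at +4.0 kcal/mol; +3.6 kcal/mol to +4.5 kcal/mol holds four of five; this step's own correction lies inside that range. For a further step of the class: add 4.0 kcal/mol to its electronic reaction energy to obtain the one with zero-point energy; margin 0.5 kcal/mol (how far that range reaches from its median); it is the correction's spread that the margin measures: how accurate the reaction energy is at this level is another matter. On this step, by the count of molecules alone, -23.6 kcal/mol plus 4.5 kcal/mol gives -19.1 kcal/mol, 0.5 kcal/mol from the computed -19.6 kcal/mol: inside the count's margin of 1.1 kcal/mol. With the class's median, -23.6 kcal/mol plus 4.0 kcal/mol, the estimate for this step, -19.6 kcal/mol, meets the computed value to the tenth; on this step the class's rule is the closer of the two.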